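Both reactants share one reacting skeleton, and a single group tells them apart. In the trimethylsilyl member, `[CH2:5]=[CH:1][C@@H:9]([O:7][C:2](=[CH2:3])C)[Si](C)(C)C`, C9 bears the silyl group; in the methyl member, `[CH2:5]=[CH:1][C@@H:9](C)[O:7][C:2](=[CH2:3])C`, it bears a methyl group. C9 also holds the vinyl carbon C1 and the ether oxygen O7. O7 is bonded to C2, which carries a methyl group and the methylene end C3. The reaction, with its labels, is `C[Si](C)(C)[C@@H:9]([CH:1]=[CH2:5])[O:7][C:2](C)=[CH2:3]>>C[Si](C)(C)/[CH:9]=[CH:1]/[CH2:5][CH2:3][C:2](C)=[O:7]`. C3-C5 forms and O7-C9 breaks, and the reacting atoms make a ring of six atoms, a boat in both members. C2-O7 rises to a double bond, and so does C9-C1, while C1-C5 and C2-C3 drop to single bonds. The varied group stands directly on an atom that loses a bond.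

What should the silyl group do there? From the structures one would expect C9 to take on partial positive character as the oxygen leaves. The forecaster reasoned that whatever stabilizes this polarization should lower the barrier. It thought a methyl group would do this weakly and, mistakenly, that a trimethylsilyl group would be a much stronger donor in this role; silicon's strong stabilization of positive charge acts at a β carbon, not at the carbon that bears the silyl group. The forecaster argued that silicon on a carbon bearing oxygen would raise the starting point of the reactant. The forecaster expected the trimethylsilyl member to have the lower barrier of the two.

Unless something else is named, an energy here is an electronic energy at ωB97M-V/def2-TZVP on geometries from B3LYP-D3(BJ)/def2-SVP in the gas phase, and a barrier is counted from the reactant at its lowest located minimum. The blind forecast that the trimethylsilyl member would have the lower barrier holds: the barrier in electronic energy above the reactant at its lowest located minimum at ωB97M-V/def2-TZVP//B3LYP-D3(BJ)/def2-SVP in the gas phase for the trimethylsilyl member, 32.5 kcal/mol, is lower than that for the methyl member, 33.9 kcal/mol. On the size of the gap, the blind forecast of 2.0 kcal/mol for the gap by which the trimethylsilyl member would lie below the other, both barriers taken in electronic energy above the reactant at its lowest located minimum at ωB97M-V/def2-TZVP//B3LYP-D3(BJ)/def2-SVP in the gas phase, came out 0.6 kcal/mol too large, which counts as a hit.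

Read from one member to the other, the barrier in electronic energy above the reactant at its lowest located minimum at ωB97M-V/def2-TZVP//B3LYP-D3(BJ)/def2-SVP in the gas phase of the trimethylsilyl member lies 1.4 kcal/mol below that of the methyl member.

What does each transition state look like? The bonds in question are O7-C9 and C3-C5. The bond orders are of Wiberg's kind, in the IAO basis and the charges are IAO charges, at B3LYP-D3(BJ)/def2-SVP. At the transition state of the trimethylsilyl member, O7-C9 is further along than C3-C5. Likewise, at the transition state of the methyl member, O7-C9 is further along than C3-C5. The two members are about the same in the share of its change in bond order that C3-C5 has made, the share of its change in bond order that O7-C9 has made, the charge on C3, the charge on O7 and the charge on C5, all at the transition state. As to the place on the path, the transition state is central in both members.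

What remains on the carbon that carries the varied group? Here, the charge on C9 at the transition state of the trimethylsilyl member, -0.26 e, is more negative than that at the transition state of the methyl member, 0.04 e.

Where does the step end? The reaction energy in electronic energy between the separate, relaxed molecules of the two sides at ωB97M-V/def2-TZVP//B3LYP-D3(BJ)/def2-SVP in the gas phase for the trimethylsilyl member, -22.4 kcal/mol, is lower than that for the methyl member, -19.7 kcal/mol.

A final look at the two barriers: the barrier in electronic energy above the reactant at its lowest located minimum at B3LYP-D3(BJ)/def2-SVP in the gas phase for the trimethylsilyl member, 25.9 kcal/mol, is lower than that for the methyl member, 27.4 kcal/mol.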